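On first sight of the structures the forecaster thought this pair should be very reactive. Here is the pair, and here is its product: `C[C:5]#[N+:1][CH2-:6].C[C:9]#[C:8]c1ccccc1>>C[C:5]1=[N:1][CH2:6][C:8](c2ccccc2)=[C:9]1C`. Read the labels with me, class. C6 is the methylene end, bonded to N1, and N1 is bonded to C5, which carries a methyl group. In the other molecule, C8 carries the phenyl ring and C9 carries a methyl group. Which bonds must form? Two of them, C5-C9 and C6-C8. Now look at the product: its ring has five members, and one of them is nitrogen. The triple bond between C8 and C9 is drawn as a double bond on the right-hand side, and so is the triple bond between C5 and N1.

As drawn, from left to right, this step is a 1,3-dipolar cycloaddition of a nitrile ylide to an alkyne. Partner A is `[CH2-:6][N+:1]#[C:5]C`, which bears N1, C5 and C6, and partner B is `C[C:9]#[C:8]c1ccccc1`, which bears C8 and C9.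

What might stand against that reactivity? The forecaster reasoned that partner B would have to bend out of line. It reasoned that substituents on both ends of the triple bond would resist both new bonds. It also judged the pairing of C6 with C8 to be unhelpful, since the phenyl ring should favour negative charge on the neighbouring carbon. The forecaster concluded that the reactivity of partner A would still outweigh these costs, and it guessed a figure for the barrier on that reckoning.

And the geometry? The forecaster reasoned that C6 would attack as the nucleophilic end of the dipole, which was probably a mistake, since in a simple nitrile ylide that end is usually the nitrile carbon, C5. On that premise it expected C6-C8 to be the more advanced bond, even with the phenyl ring on C8 stretching it somewhat. It expected C5-C9 to stay noticeably longer, since the linear nitrile carbon would have to bend as it reacts. The forecaster thought a low barrier and a strong release of energy should place the transition state early on the path.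

Now you can open the calculation. What follows is electronic energy at ωB97M-V/def2-TZVP on geometries from B3LYP-D3(BJ)/def2-SVP in the gas phase, with each barrier counted from the separated molecules, wherever nothing else is named. How high is the climb? In the calculation, with the saddle point and the minima on both sides kept as optimised at B3LYP-D3(BJ)/def2-SVP, the barrier in electronic energy above the separated molecules in the gas phase comes to 6.8 kcal/mol at B3LYP-D3(BJ)/def2-SVP, 5.5 kcal/mol at B3LYP-D3(BJ)/6-31G(d), 10.2 kcal/mol at M06-2X/def2-TZVP, 7.2 kcal/mol at PBE0-D3(BJ)/def2-TZVP and 9.8 kcal/mol at ωB97M-V/def2-TZVP. The blind forecast of 12.0 kcal/mol for the barrier in electronic energy above the separated molecules at ωB97M-V/def2-TZVP//B3LYP-D3(BJ)/def2-SVP in the gas phase lies 2.2 kcal/mol over the calculated value.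

What about the whole step, from one end to the other? The two sides stand apart by a reaction energy that comes to -95.0 kcal/mol between the separate, relaxed molecules of the two sides, in electronic energy at ωB97M-V/def2-TZVP//B3LYP-D3(BJ)/def2-SVP in the gas phase.

Let us turn to the orbitals of the two molecules. Partner A has the HOMO of partner A at -5.3 eV at B3LYP-D3(BJ)/def2-SVP, along with the LUMO of partner A at -0.1 eV at B3LYP-D3(BJ)/def2-SVP. Partner B has the HOMO of partner B at -6.2 eV at B3LYP-D3(BJ)/def2-SVP, along with the LUMO of partner B at -0.9 eV at B3LYP-D3(BJ)/def2-SVP. Which pairing of occupied and empty orbital lies closer? The gap from the HOMO of partner B to the LUMO of partner A at B3LYP-D3(BJ)/def2-SVP, 6.1 eV, is larger than the gap from the HOMO of partner A to the LUMO of partner B at B3LYP-D3(BJ)/def2-SVP, 4.5 eV.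

Next, take a ruler to the new bonds. For the bond at C5, the optimised structures have C5-C9 measuring 1.48 Å at the product end of the path, and the saddle point has C5-C9 measuring 2.35 Å at the transition state. The forecast of 2.45 Å for C5-C9 is 0.10 Å longer than the calculated value and counts as a hit. Move across the ring to the bond at C6, where the product has C6-C8 measuring 1.51 Å at the product end of the path, and the saddle point has C6-C8 measuring 2.58 Å at the transition state. For this second bond, the forecast of 2.25 Å for C6-C8 is 0.33 Å shorter than the calculated value. The guess that C6-C8 would lead and C5-C9 stay longer does not hold: C5-C9 is the shorter bond at the saddle point.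

How much electron density has moved by then? By bond order is meant the Wiberg bond order in the IAO basis, by charge the IAO charge, at B3LYP-D3(BJ)/def2-SVP. At the saddle point, partner A has given up 0.15 e of charge at the transition state, and partner B has taken up 0.15 e of charge at the transition state.

What do the bonds themselves look like there? Among the two bonds already present in the reactants, you find a bond order of 2.51 for C9-C8 at the transition state and a bond order of 1.49 for C6-N1. Among the two new ones, you find a bond order of 0.23 for C5-C9 and a bond order of 0.17 for C6-C8.

How far along are they, then? C5-C9 has made 21% of its change in bond order, and C6-C8 has made 17% of its change in bond order. The two forming bonds have made 19% of their change in bond order on average. Where on the path does that put the saddle point? The blind forecast that the transition state would be early holds: this is an early transition state.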